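The bonds to be made in `CC[C:7]([C:1](C)=[CH2:9])=[CH2:3].FC[CH:4]=[O:8]>>CC[C:7]1=[C:1](C)[CH2:9][C@H:4](CF)[O:8][CH2:3]1` are C9-C4 and C3-O8, and both are new. C9 and C3 are the two methylene ends of the diene, where C7 carries the ethyl group and C1 the methyl group. C4 and O8 are the carbon and the oxygen of the aldehyde group, and C4 also bears the fluoromethyl group. Three drawn double bonds give way: C4-O8, C9-C1 and C7-C3 each drop to a single bond, while C1-C7 rises to a double bond. The product ring has six atoms, C7, C1, C9, C4, O8 and C3 in that order around it. As drawn, from left to right, this step is a hetero-Diels-Alder reaction of a diene with a heterodienophile. The calculation locates an exo transition state in which the reacting atoms form a ring of six atoms.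

What, then, is the barrier of this one saddle point? From which starting point is it counted, and how far does the number move with that starting point and with the level of theory? The setting, unless another is named: electronic energy, ωB97M-V/def2-TZVP//B3LYP-D3(BJ)/def2-SVP, the gas phase, with a barrier measured from the separated molecules. For this step the calculation arrives at a 23.0 kcal/mol barrier above the separated molecules, in electronic energy at ωB97M-V/def2-TZVP//B3LYP-D3(BJ)/def2-SVP in the gas phase.

That count begins with the two molecules apart. The two partners also form a complex at the reactant end of the path, and this minimum is a starting point of its own. Taken from there, the same saddle point stands at a 25.2 kcal/mol barrier above the complex of the two partners, in electronic energy at ωB97M-V/def2-TZVP//B3LYP-D3(BJ)/def2-SVP in the gas phase. How far apart do the two zeros lie on the level of the geometries? Counted from the complex of the two partners the barrier in electronic energy at B3LYP-D3(BJ)/def2-SVP in the gas phase is 4.3 kcal/mol higher than counted from the separated molecules. Keep basis-set superposition in mind: with a double-zeta basis, partners that sit close use each other's basis functions, so the complex and the saddle point both come out a few kcal/mol too low relative to the separated molecules.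

What do other levels give for the same structures? With the saddle point and the minima on both sides kept as optimised at B3LYP-D3(BJ)/def2-SVP, the barrier in electronic energy above the separated molecules in the gas phase comes to 16.1 kcal/mol at B3LYP-D3(BJ)/def2-SVP, 22.8 kcal/mol at B3LYP/6-31G(d), 23.5 kcal/mol at M06-2X/def2-TZVP, 23.9 kcal/mol at ωB97X-D/def2-TZVP and 23.0 kcal/mol at ωB97M-V/def2-TZVP. Each can be set against the level of the geometry itself. Taking the hybrid in the small basis first, from B3LYP-D3(BJ)/def2-SVP to B3LYP/6-31G(d)//B3LYP-D3(BJ)/def2-SVP the barrier, counted from the separated molecules, rises by 6.7 kcal/mol (this shift includes the effect of dropping the dispersion correction); both barriers are in electronic energy in the gas phase. Next, from B3LYP-D3(BJ)/def2-SVP to M06-2X/def2-TZVP//B3LYP-D3(BJ)/def2-SVP the barrier, counted from the separated molecules, rises by 7.4 kcal/mol; both barriers are in electronic energy in the gas phase. Then, from B3LYP-D3(BJ)/def2-SVP to ωB97X-D/def2-TZVP//B3LYP-D3(BJ)/def2-SVP the barrier, counted from the separated molecules, rises by 7.8 kcal/mol; both barriers are in electronic energy in the gas phase.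

Where does the step lead? The path ends with a reaction energy of -28.3 kcal/mol between the minima at the two ends of the path, in electronic energy at ωB97M-V/def2-TZVP//B3LYP-D3(BJ)/def2-SVP in the gas phase. The calculation also has a reaction energy of -27.5 kcal/mol between the minima at the two ends of the path, in electronic energy at B3LYP-D3(BJ)/def2-SVP in the gas phase.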